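`CC(C)(C)[C@@H]1C[C@:9]2(C)[N:6]=[CH:1][C@H:5]1[N:8]=[N:3]2`

C9 carries a methyl group and is bonded to a ring methylene and to two nitrogen atoms, N3 and N6. C5 carries a hydrogen and is bonded to N8, to C1 and to the ring carbon that bears the tert-butyl group. These two bridgehead carbons are linked in three ways: by the azo unit of N3 and N8, by the imine unit of N6 and C1, and by the methylene and the tert-butyl carbon. The step as drawn is `CC(C)(C)[C@@H]1C[C@:9]2(C)[N:6]=[CH:1][C@H:5]1[N:8]=[N:3]2>>CC(C)(C)[C@@H]1C[C:9](C)=[N:6][CH:1]=[CH:5]1.[N:8]#[N:3]`. As drawn, from left to right, this step is a retro-Diels-Alder loss of dinitrogen from the bicyclic adduct of an azine and an alkene. C9-N3 breaks and N8-C5 breaks, and the azo unit leaves as dinitrogen. In the remaining ring, C9-N6 rises to a double bond, C5-C1 rises to a double bond, and C1-N6 drops to a single bond.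

From these structures one would expect a single transition state with both C9-N3 and N8-C5 lengthening. The forecaster assumed one stage with no intermediate, since the second bond should give way as soon as the first is stretched. The forecaster expected C9-N3 to run ahead. It reasoned that the growing double bond between C9 and N6 should assist that stretching. It also reasoned that the more substituted C9 should carry partial charge or radical character better. The forecaster thought that N8-C5 should lag slightly at the secondary bridgehead C5. The forecaster reasoned that the imine bridge should lower the cost of losing dinitrogen. It concluded that a strongly exothermic step should have an early transition state resembling the reactant.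

In the calculation, unless something else is named, an energy here is an electronic energy at B3LYP-D3(BJ)/def2-SVP in the gas phase, and a barrier is counted from the minimum at the reactant end of the path. The bond orders are of Wiberg's kind, in the IAO basis and the charges are IAO charges. The two bonds to watch are C9-N3 and N8-C5. 1% into the stretch of the path in which the bonds change, the electronic energy at B3LYP-D3(BJ)/def2-SVP in the gas phase stands at 1.4 kcal/mol above the minimum at the reactant end of the path; C9-N3 is 1.57 Å long (bond order 0.86), N8-C5 is 1.58 Å long (0.87).

Where does the transition state lie? The transition state comes at 26% of the stretch of the path in which the bonds change. The blind forecast that the transition state would be early holds: the two breaking bonds have made 38% of their change in bond order at the transition state, on average: by that measure (under 40% early, over 60% late) it is early; where it lies on the way, in per cent of the stretch, is another measure.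

In what order do C9-N3 and N8-C5 change? The blind forecast that C9-N3 would change before N8-C5 along the path does not hold: along the path N8-C5 and C9-N3 change together. Read bond by bond, C9-N3 is half changed at 34% of the stretch of the path in which the bonds change, and N8-C5 is half changed at 33% of that stretch. At the transition state, N8-C5 and C9-N3 are about equally far along.

How high is the transition state? The calculation gives a barrier in electronic energy above the minimum at the reactant end of the path at ωB97M-V/def2-TZVP//B3LYP-D3(BJ)/def2-SVP in the gas phase that comes to 10.2 kcal/mol. The path's own profile carries a barrier in electronic energy above the minimum at the reactant end of the path at B3LYP-D3(BJ)/def2-SVP in the gas phase that comes to 6.8 kcal/mol. The blind forecast of 18.0 kcal/mol for the barrier in electronic energy above the minimum at the reactant end of the path at B3LYP-D3(BJ)/def2-SVP in the gas phase was 11.2 kcal/mol too high.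

On the shape of the path, the blind forecast that the path would run in one stage holds: the path has a single stage. C9-N3 and N8-C5 are the bonds to read once more. 99% into the stretch of the path in which the bonds change, the electronic energy at B3LYP-D3(BJ)/def2-SVP in the gas phase stands at 21.4 kcal/mol below the minimum at the reactant end of the path; C9-N3 is 2.49 Å long (bond order 0.05), N8-C5 is 2.53 Å long (0.05). At 99% of that stretch the path is not yet at its end: the energy there lies 12.7 kcal/mol above the minimum at the product end of the path. The calculation puts the whole step at a reaction energy in electronic energy between the minima at the two ends of the path at B3LYP-D3(BJ)/def2-SVP in the gas phase that comes to -34.1 kcal/mol.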